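Let us put the two molecules on the board: on the left `C=C/[CH:2]=[N+:5](/C)[CH2-:1]`, on the right `C/[CH:8]=[CH:4]/OC(F)(F)F`. In the left-hand molecule C2 carries the vinyl group, N5 carries a methyl group and a formal positive charge, and C1 is a methylene end with a formal negative charge. In the right-hand molecule C8 carries a methyl group, C4 carries the trifluoromethoxy group through its oxygen, and a double bond joins the two. C1 and C2 each have to find one alkene carbon, and a ring of five atoms closes through N5.

The alkene can come in two ways round. One way is drawn as `C=C/[CH:2]=[N+:5](/C)[CH2-:1].C/[CH:8]=[CH:4]/OC(F)(F)F>>C=C[C@@H:2]1[N:5](C)[CH2:1][C@@H:8](C)[C@@H:4]1OC(F)(F)F`. Here C2-C4 and C1-C8 form, which puts the carbon with the trifluoromethoxy group next to the carbon with the vinyl group. Path 3 and path 4 take this connection and end in `C=C[C@H]1[C@@H](OC(F)(F)F)[C@H](C)CN1C` and `C=C[C@H]1[C@H](OC(F)(F)F)[C@@H](C)CN1C`. The other way is drawn as `C=C/[CH:2]=[N+:5](/C)[CH2-:1].C/[CH:8]=[CH:4]/OC(F)(F)F>>C=C[C@@H:2]1[N:5](C)[CH2:1][C@@H:4](OC(F)(F)F)[C@@H:8]1C`. Here C2-C8 and C1-C4 form, and path 2 and path 1 take this connection, ending in `C=C[C@H:2]1[C@@H:8](C)[C@H:4](OC(F)(F)F)[CH2:1][N:5]1C` and `C=C[C@H:2]1[C@H:8](C)[C@@H:4](OC(F)(F)F)[CH2:1][N:5]1C`. In all four, C2-N5 drops to a single bond, and the alkene bond between C4 and C8 drops to a single bond too. Within each pair, the two products differ in the configuration at C4 and C8. The names differ as well: with the methyl group on the alkene as reference, path 3 is endo, path 2 exo, path 4 exo and path 1 endo.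

That leaves three questions on the board. How far have the two new bonds come at each transition state? How high is each barrier? And do the four paths separate, by connection or by name?

We need two conventions for the answers. For how far a bond has come, the bond orders are of Wiberg's kind, in the IAO basis, at B3LYP-D3(BJ)/def2-SVP. For the energies, unless something else is named, barriers are counted from the separated molecules and given in electronic energy, in the gas phase, at ωB97M-V/def2-TZVP//B3LYP-D3(BJ)/def2-SVP.

We start with path 3, where C2-C4 at the transition state of path 3, 2.61 Å, is longer than C1-C8, 2.23 Å. Turning to the bond orders on this path, C2-C4 has made 22% of its change in bond order at the transition state of path 3, and C1-C8 has made 34% of its change in bond order. In the calculation this path has a barrier of 5.4 kcal/mol in electronic energy above the separated molecules at ωB97M-V/def2-TZVP//B3LYP-D3(BJ)/def2-SVP in the gas phase on path 3.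

Now the other connection, with path 2, where C1-C4 at the transition state of path 2, 2.21 Å, is shorter than C2-C8, 2.72 Å. On the bond orders of this path, C2-C8 has made 20% of its change in bond order at the transition state of path 2, and C1-C4 has made 33% of its change in bond order. Path 2 comes to a barrier of 1.9 kcal/mol in electronic energy above the separated molecules at ωB97M-V/def2-TZVP//B3LYP-D3(BJ)/def2-SVP in the gas phase on path 2.

Path 4 shares its connection with path 3 and carries the other name. Here C1-C8 at the transition state of path 4, 2.34 Å, is shorter than C2-C4, 2.42 Å. As for its bond orders, C2-C4 has made 25% of its change in bond order at the transition state of path 4, and C1-C8 has made 30% of its change in bond order. The computed path 4 has a barrier of 1.0 kcal/mol in electronic energy above the separated molecules at ωB97M-V/def2-TZVP//B3LYP-D3(BJ)/def2-SVP in the gas phase on path 4.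

That leaves path 1, where C2-C8 at the transition state of path 1, 2.49 Å, is longer than C1-C4, 2.30 Å. On this path, C2-C8 has made 24% of its change in bond order at the transition state of path 1, and C1-C4 has made 30% of its change in bond order. Path 1 shows a barrier of 2.3 kcal/mol in electronic energy above the separated molecules at ωB97M-V/def2-TZVP//B3LYP-D3(BJ)/def2-SVP in the gas phase on path 1.

Now we set the four side by side. For the two exo paths, the barrier in electronic energy above the separated molecules at ωB97M-V/def2-TZVP//B3LYP-D3(BJ)/def2-SVP in the gas phase of path 2 and that of path 4 lie 0.9 kcal/mol apart, which counts as about the same. On that pair, path 4 and path 2 lie too close to name a winner. Between the two connections and names, the barrier in electronic energy above the separated molecules at ωB97M-V/def2-TZVP//B3LYP-D3(BJ)/def2-SVP in the gas phase on path 1, 2.3 kcal/mol, is higher than that on path 4, 1.0 kcal/mol. For the two endo paths, the barrier in electronic energy above the separated molecules at ωB97M-V/def2-TZVP//B3LYP-D3(BJ)/def2-SVP in the gas phase on path 1, 2.3 kcal/mol, is lower than that on path 3, 5.4 kcal/mol. Across the whole board, the highest barrier in electronic energy above the separated molecules at ωB97M-V/def2-TZVP//B3LYP-D3(BJ)/def2-SVP in the gas phase in the series is 5.4 kcal/mol, on path 3, and the four span a range of 4.4 kcal/mol between the lowest and the highest value of the barrier in electronic energy above the separated molecules at ωB97M-V/def2-TZVP//B3LYP-D3(BJ)/def2-SVP in the gas phase in the series.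

Where on the way from the molecules to the ring do these saddle points stand? In the calculation, the transition state is early in all four paths.

Now the products. In rising order of the reaction energy in electronic energy between the separate, relaxed molecules of the two sides at ωB97M-V/def2-TZVP//B3LYP-D3(BJ)/def2-SVP in the gas phase: path 1, -71.1 kcal/mol; path 2, -70.0 kcal/mol, and path 4, -69.7 kcal/mol, and path 3, -69.4 kcal/mol, about the same.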